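Exam question: describe the step `CS(=O)(=O)[N:9]=[N+:2]=[N-:5].Brc1ccc(C[C:4]#[CH:6])cc1>>CS(=O)(=O)[n:9]1[n:2][n:5][c:4](Cc2ccc(Br)cc2)[cH:6]1` along its path, from the bonds that change to its barrier.

Two bonds have to be made. N9-C6 joins the azide nitrogen that carries the methanesulfonyl group to the alkyne carbon that carries the hydrogen, and N5-C4 joins the outer nitrogen of the azide to the alkyne carbon that carries the bromobenzyl group. No bond has to be broken outright as drawn: N9, N2 and N5 stay one chain of atoms, and C4 stays joined to C6. Three existing bonds are redrawn: C6-C4 is triple in the alkyne, N9-N2 and N2-N5 are double in the azide, and in the drawn product all are bonds of an aromatic ring. In the azide as drawn, N2 carries the formal positive charge and N5 the formal negative charge; the product carries neither. The new ring has five members, three nitrogens and two carbons. The methanesulfonyl group stays on N9, the bromobenzyl group stays on C4, and C6 keeps its hydrogen.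

The step drawn here, read from left to right, is a 1,3-dipolar cycloaddition of an azide to an alkyne.

Before the path can be followed, the numbers need their terms. Unless something else is named, an energy here is an electronic energy at B3LYP-D3(BJ)/def2-SVP in the gas phase, and a barrier is counted from the complex of the two partners. Bond orders are Wiberg bond orders in the IAO basis and charges are IAO charges.

The pairs to watch on the path are N9 with C6 and N5 with C4. In the calculation, at 25% of the stretch of the path in which the bonds change the electronic energy at B3LYP-D3(BJ)/def2-SVP in the gas phase is 24.8 kcal/mol above the complex of the two partners, with N9-C6 at 2.19 Å (bond order 0.25), N5-C4 at 2.26 Å (0.25).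

Where does the transition state lie? The transition state comes at 29% of the stretch of the path in which the bonds change. Judged by how far the bond changes have come, the transition state is early.

How high is that transition state? The computed answer is a 25.0 kcal/mol barrier in electronic energy above the complex of the two partners at B3LYP-D3(BJ)/def2-SVP in the gas phase. Beside it stands a 27.5 kcal/mol barrier in electronic energy above the complex of the two partners at ωB97M-V/def2-TZVP//B3LYP-D3(BJ)/def2-SVP in the gas phase.

Do N9-C6 and N5-C4 change one after the other, or together? Along the path N9-C6 and N5-C4 change together.

How do the two new bonds stand at the transition state? At the transition state, N9-C6 and N5-C4 are about equally far along.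

And where is each of them half changed? N9-C6 is half changed at 53% of the stretch of the path in which the bonds change, and N5-C4 is half changed at 54% of that stretch.

The pairs N9 with C6 and N5 with C4 come up once more at the close of the stretch. In the calculation, at 100% of the stretch of the path in which the bonds change the electronic energy at B3LYP-D3(BJ)/def2-SVP in the gas phase is 44.4 kcal/mol below the complex of the two partners, with N9-C6 at 1.42 Å (bond order 1.17), N5-C4 at 1.40 Å (1.24). At 100% of that stretch the path is not yet at its end: the energy there lies 13.9 kcal/mol above the minimum at the product end of the path. For the step as a whole the calculation has a reaction energy of -58.3 kcal/mol in electronic energy between the minima at the two ends of the path at B3LYP-D3(BJ)/def2-SVP in the gas phase.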